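Let us start with what sits where. In `[H]/N=[C:1](N)\[N+:9](=[N:6]/[H])[NH-:5]` the carbon C1 carries an imine nitrogen and an amino group, and its third bond goes to N9, the central nitrogen of a chain of three. N9 is drawn with a positive formal charge and a double bond to N6. On its other side stands N5, drawn as a negatively charged nitrogen with one hydrogen. In `[H]/N=[C:1](/N)[NH:5]/[N:9]=[N:6]/[H]` the same carbon hangs on N5, and both formal charges are gone. N5-C1 forms and C1-N9 breaks. N5 and N9 are bonded neighbours. The reacting atoms form a ring of three atoms at the transition state.

What would one say from the drawings alone? The forecaster reasoned that the anionic N5 pulls the carbon over while the cationic N9 lets it go. It expected a transition state close to the reactant, because it thought that cancelling the charges would release much energy. The breaking bond should then be only partly stretched, and the forming bond should still be long. The forecaster judged that the breaking bond would have covered the greater share of its way. It also expected the amino group on the migrating carbon to ease the shift and keep the barrier down.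

Now to the saddle point itself, where the optimised structure has lengths of 2.09 Å for N5-C1 and 1.98 Å for C1-N9 at the transition state. On the new bond, the forecast of 2.00 Å for N5-C1 was 0.09 Å too short, which counts as a hit. For the bond that is given up, the forecast of 1.80 Å for C1-N9 was 0.18 Å too short.

How far has each bond come? One convention is needed here: bond orders are Wiberg bond orders in the IAO basis and charges are IAO charges, at B3LYP-D3(BJ)/def2-SVP. By that measure C1-N9 has covered 67% of the way to its product bond order at the transition state, whereas N5-C1 has covered 25% of the way to its product bond order. Followed from end to end, along the path C1-N9 changes before N5-C1. The blind forecast that C1-N9 would be further along than N5-C1 at the transition state holds: C1-N9 is further along than N5-C1 at the transition state.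

That leaves the height of the climb. For what comes next, energies are given in electronic energy at ωB97M-V/def2-TZVP//B3LYP-D3(BJ)/def2-SVP in the gas phase, unless something else is named, and a barrier is counted from the minimum at the reactant end of the path. We find a barrier in electronic energy above the minimum at the reactant end of the path at ωB97M-V/def2-TZVP//B3LYP-D3(BJ)/def2-SVP in the gas phase that comes to 43.3 kcal/mol. The step ends with a reaction energy of -25.8 kcal/mol in electronic energy between the minima at the two ends of the path at ωB97M-V/def2-TZVP//B3LYP-D3(BJ)/def2-SVP in the gas phase. On the height, the blind forecast of 22.0 kcal/mol for the barrier in electronic energy above the minimum at the reactant end of the path at ωB97M-V/def2-TZVP//B3LYP-D3(BJ)/def2-SVP in the gas phase was 21.3 kcal/mol too low.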